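In `CC(=O)[C@@:1]1([S@@:2](C)=[O:9])CCCC[CH2:8]1` an acetyl group and a methyl sulfoxide group sit on the same ring carbon, C1, and the neighbouring ring carbon, C8, is a methylene that carries H8 as one of its two hydrogens. The step as drawn is `CC(=O)[C@@:1]1([S@@:2](C)=[O:9])CCCC[CH2:8]1>>CC(=O)[C:1]1=[CH:8]CCCC1.C[S:2][OH:9]`. As drawn, from left to right, this step is a sulfoxide syn elimination.

The reactant is a ketone built on a six-membered carbocycle. Its ring carbon C1 is quaternary: it bears the acetyl carbon, the sulfur S2 and two ring carbons, of which C8 is one. S2 bears a methyl group and the oxygen O9, and is drawn as a stereocentre. The other four ring carbons are methylene groups, and they carry no labels because none of their bonds changes. The carbonyl of the acetyl group also stands unchanged on both sides of the arrow.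

One molecule gives two, and five bonds are involved. The H8-O9 bond forms, which places H8 on the sulfoxide oxygen. The H8-C8 bond breaks, and C8 gives up that hydrogen. The C1-S2 bond breaks, which detaches the sulfur fragment from the ring. C8-C1 rises to a double bond, and S2-O9 drops to a single bond.

What is new in `CC(=O)[C:1]1=[CH:8]CCCC1` is that ring double bond: the acetyl group now stands on an alkene carbon, C1 bears no sulfur, and C8 bears one hydrogen. What is new in `C[S:2][OH:9]` is the hydroxyl group: O9 bears the former H8, and S2 bears O9 and the methyl group.

The geometries come from B3LYP-D3(BJ)/def2-SVP; the barriers, electronic energies in the gas phase, count from the reactant at its lowest located minimum. This step's barrier reads 24.1 kcal/mol at B3LYP-D3(BJ)/def2-SVP and 29.8 kcal/mol at B3LYP-D3(BJ)/def2-TZVP, a move by +5.7 kcal/mol. Over 60 steps of the class, computed alike, that change has a median of +6.5 kcal/mol; its middle eight tenths run from +5.7 kcal/mol to +7.4 kcal/mol: this step lies at the lower edge of that span. A next step of this class computed alike: its barrier at B3LYP-D3(BJ)/def2-SVP plus the class's median, give or take 0.9 kcal/mol, is what to expect at B3LYP-D3(BJ)/def2-TZVP: it held in eight of ten or more of these steps. This step's own sum, 30.6 kcal/mol, misses its barrier at B3LYP-D3(BJ)/def2-TZVP by 0.8 kcal/mol: within the allowance; without the median added the miss is 5.7 kcal/mol; this step is one of the 60 steps counted. With the geometries unchanged, a better level, ωB97M-V/def2-TZVP, gives this step a barrier of 37.6 kcal/mol.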